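Which bonds change in `Br[C:5](=[CH2:1])[CH2:7][CH2:2][C:9](Br)=[CH2:3]>>Br[C:5]([CH2:1][CH2:3][C:9](Br)=[CH2:2])=[CH2:7]`, and what barrier belongs to this step?

The ring of atoms in which the bonds change runs C1, C5, C7, C2, C9, C3 at the saddle point: six reacting atoms in a boat. As drawn, from left to right, this step is a Cope rearrangement. The molecules on the two sides of this step are the same, though atoms have changed places: the step is degenerate.

The reactant is an open-chain diene of six carbons. C1-C5 and C9-C3 are its double bonds, with C1 and C3 as methylene ends. Bromine sits on C5 and on C9, and the methylene carbons C7 and C2 join the two halves through a single bond. C7-C2 breaks and C1-C3 forms. C5-C7 rises to a double bond, and C2-C9 rises to a double bond. C1-C5 drops to a single bond, and C9-C3 drops to a single bond. In the product, C1 and C3 are the methylene links of the chain, C7 and C2 are the methylene ends, and each bromine-bearing carbon holds a new double bond.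

B3LYP-D3(BJ)/def2-SVP, gas phase, for energies, geometries and harmonic frequencies alike; in this class one molecule passes through the saddle point, and both barriers count from the reactant at its lowest located minimum. The zero-point energy is the vibrational energy left at absolute zero; the saddle point's share less the starting point's is added to the electronic barrier. With zero-point energy the barrier of this step reads 38.6 kcal/mol, in electronic energy 40.0 kcal/mol: they differ by the correction, -1.4 kcal/mol. 506 of this class's steps give a median correction of -1.1 kcal/mol; their middle four fifths span -1.5 kcal/mol to -0.5 kcal/mol; the step told here lies inside that range. With only the electronic barrier of a further step in hand: take off 1.1 kcal/mol, keep 0.6 kcal/mol as margin; at least four of five counted steps lay inside. Here: 40.0 kcal/mol less 1.1 kcal/mol leaves 38.9 kcal/mol, against 38.6 kcal/mol computed: 0.3 kcal/mol apart, inside the margin.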